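The ketene `O=[C:1]=[CH:8]Br` carries a bromine atom and a hydrogen on C8; C8 is doubly bonded to C1, and C1 bears the oxygen through a carbon-oxygen double bond. The alkene `C1CO[CH:5]=[CH:2]C1` is a six-membered ring that holds one oxygen atom and one carbon-carbon double bond, C5-C2. C5 carries one hydrogen and is bonded directly to the ring oxygen. C2 carries one hydrogen and is bonded to a methylene group. Three methylene groups in a row link C2 around the ring to the oxygen. The reaction as drawn is `O=[C:1]=[CH:8]Br.C1CO[CH:5]=[CH:2]C1>>O=[C:1]1[C@@H:8](Br)[C@@H:2]2CCCO[C@H:5]12`. As drawn, from left to right, this step is a [2+2] cycloaddition of a ketene with an alkene to a cyclobutanone. Two bonds form, both between the two molecules. C8-C2 forms between the bromine-bearing carbon of the ketene and the alkene carbon on the methylene side. C1-C5 forms between the carbonyl carbon of the ketene and the alkene carbon on the oxygen side. C8-C1 drops to a single bond, and C5-C2 drops to a single bond. The carbon-oxygen double bond at C1 and the carbon-bromine bond at C8 stand in the product as they stand in the ketene. New in the product is a four-membered ring of C1, C8, C2 and C5, fused to the oxygen ring through C5-C2. C1 is now a ring carbonyl carbon, and C8, C2 and C5 are three stereocentres, each bearing one hydrogen. Barriers from the separated molecules, in electronic energy, in the gas phase, on geometries optimised at B3LYP-D3(BJ)/def2-SVP. 28.2 kcal/mol at M06-2X/def2-TZVP, 27.8 kcal/mol at ωB97M-V/def2-TZVP: this step's barrier moves by -0.4 kcal/mol between the two. Over 87 steps of the class, computed alike, that change has a median of +0.1 kcal/mol; its middle eight tenths run from -0.5 kcal/mol to +0.5 kcal/mol: this step lies inside that span. The class's median move, +0.1 kcal/mol, is small: what counts on a next step of this class computed alike is the allowance: the barrier at M06-2X/def2-TZVP with the median added came within 0.6 kcal/mol of the barrier at ωB97M-V/def2-TZVP in eight of ten or more of these steps. For this step the sum is 28.3 kcal/mol and the barrier at ωB97M-V/def2-TZVP 27.8 kcal/mol: 0.5 kcal/mol apart, within the allowance; without the median added the miss is 0.4 kcal/mol; this step is one of the 87 steps counted.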